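In `O[CH2:1][O:8][CH2:4][OH:7]>>[O:8]=[CH2:4].O[CH2:1][OH:7]` one bond has to be made, C1-O7, and two have to be broken, C1-O8 and C4-O7. The remaining change is at C4-O8, which rises to a double bond. What is called its class here: steps of two public data sets, computed anew, whose bonds form, break and change in order between the same elements and in the same pattern as this one's.

What is the starting molecule? The reactant `O[CH2:1][O:8][CH2:4][OH:7]` is a neutral open chain of five heavy atoms: an unlabelled hydroxyl oxygen, C1, O8, C4 and O7. The drawn chain holds no ring, no carbon-carbon bond and no formal charge.

What sits at each reacting atom? C1 and C4 are methylene carbons, and each bears two hydrogens. C1 also bears the unlabelled hydroxyl group. O8 bears no hydrogen and links the two carbons as an ether oxygen. O7 is the hydroxyl oxygen on C4 and bears one hydrogen.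

How do the reacting atoms connect during the step? O7 carries its hydrogen from C4 over to C1, while O8 parts from C1 and stays on C4. At the saddle point the reacting atoms C1, O8, C4 and O7 form a ring of four atoms. All four hydrogens on carbon stay on the carbons where they are drawn.

What comes out? The chain gives two molecules. One is formaldehyde, `[O:8]=[CH2:4]`, new in its double bond between C4 and O8. The other is methanediol, `O[CH2:1][OH:7]`, in which C1 now bears O7 as its second hydroxyl group.

Both barriers are electronic energies in the gas phase, counted from the minimum at the reactant end of the path, on geometries from B3LYP-D3(BJ)/def2-SVP. Between M06-2X/def2-TZVP and ωB97M-V/def2-TZVP this step's barrier moves by -4.8 kcal/mol: from 81.5 kcal/mol to 76.7 kcal/mol. For that change the class's median is -3.6 kcal/mol over 112 steps computed alike; eight of ten lie between -5.0 kcal/mol and -2.8 kcal/mol; this step lies inside that span. For a next step of this class computed alike: add the class's median to the barrier at M06-2X/def2-TZVP and allow for 1.4 kcal/mol: in eight of ten or more of these steps the sum lay that near the barrier at ωB97M-V/def2-TZVP. This step's own sum, 77.9 kcal/mol, misses its barrier at ωB97M-V/def2-TZVP by 1.2 kcal/mol: within the allowance; taken as it is, the barrier at M06-2X/def2-TZVP misses that at ωB97M-V/def2-TZVP by 4.8 kcal/mol; this step is one of the 112 steps counted.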